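`C1CCC([C@@H:6]([CH:1]=[CH2:9])[S:4][C:3]#[N:2])C1>>C1CCC(/[CH:6]=[CH:1]/[CH2:9][N:2]=[C:3]=[S:4])C1`

`N#CC[C@H:6]([CH:1]=[CH2:9])[S:4][C:3]#[N:2]>>N#CC/[CH:6]=[CH:1]/[CH2:9][N:2]=[C:3]=[S:4]`

The two reactions drawn here belong to one class: read from left to right, each is a [3,3]-sigmatropic rearrangement of an allylic cyanate or thiocyanate to an isocyanate or isothiocyanate.

The single change between the two structures is the group on C6: a cyclopentyl group in the cyclopentyl member, a cyanomethyl group in the cyanomethyl member. Each reactant is an allylic thiocyanate. C6 is a stereocentre that carries the varied group, a hydrogen, the vinyl unit of C1 and C9, and the sulfur S4; S4 is bonded to C3, and C3 to N2 by a triple bond. In both members, N2-C9 forms and S4-C6 breaks. In the same step, C3-S4 rises to a double bond, C6-C1 rises to a double bond and C1-C9 drops to a single bond, while N2-C3, drawn triple in the reactant, is drawn double in the product. The atoms N2, C3, S4, C6, C1 and C9 form a ring of six atoms at the transition state. The varied group sits directly on a reacting atom: C6 is the carbon at which a bond breaks. In the cyclopentyl member, C6 is joined to a carbon of a saturated ring of five carbons. In the cyanomethyl member, C6 is joined to a methylene carbon that carries a cyano group, drawn alike on both sides. The products are isothiocyanates in which the methylene carbon C9 carries N2, and the double bond between C6 and C1 is drawn trans.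

Either member's barrier starts from the reactant at its lowest located minimum; two barriers that lie 1.0 kcal/mol or less apart count as too close to call; the energies in both media rest on the geometries optimised in the gas phase; the kind of energy and the level stay the same throughout: electronic energy, at B3LYP-D3(BJ)/def2-SVP.

The barriers in the gas phase are 16.3 kcal/mol for the cyclopentyl member and 17.4 kcal/mol for the cyanomethyl member, a gap of 1.1 kcal/mol with the cyclopentyl member as the lower.

In a conductor-like polarizable continuum model of toluene, the cyclopentyl member has a barrier of 15.8 kcal/mol and the cyanomethyl member one of 17.3 kcal/mol; the gap is 1.5 kcal/mol, and the lower barrier is the cyclopentyl member's.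

The change from the gas phase to the conductor-like model of toluene moves the cyclopentyl member's barrier by -0.5 kcal/mol and the cyanomethyl member's by -0.1 kcal/mol; with its sign, as the cyanomethyl member's barrier less the cyclopentyl member's, the gap reads +1.1 kcal/mol and then +1.5 kcal/mol: a move of 0.4 kcal/mol.

Over 212 counted pairs, made of 155 reactions of this class, a single barrier moves by a median of 0.6 kcal/mol, the gap of a pair by a median of 0.4 kcal/mol, signs left aside; eight of ten gaps stay within 1.0 kcal/mol; 144 of the pairs have a gap that is called in the gas phase: in the conductor-like model of toluene the order is kept in 140 of these, turned round in none and too close to call in 4; this pair is among those counted.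

As for a further pair of this class, take the gap in the gas phase as the estimate of the gap in the conductor-like model of toluene, usually to within 1.0 kcal/mol; a single barrier moves further, though by less than twice as much: 0.6 kcal/mol in the median against 0.4 kcal/mol; how true the continuum model is lies outside these numbers.

This pair's own move of the gap, 0.4 kcal/mol, lies within the 1.0 kcal/mol that covers eight cases of ten; the cyclopentyl member has the lower barrier in the gas phase and in the conductor-like model of toluene alike: the order holds.

How often such an estimate holds was counted on some computed cases of the class; for further cases it may hold less often.

Outside that comparison, on the same geometries, the more reliable ωB97M-V/def2-TZVP gives gas-phase barriers of 24.8 kcal/mol for the cyclopentyl member and 26.1 kcal/mol for the cyanomethyl member.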